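Which groups sit on or next to the reacting atoms in `C[C:8]#[N+:4][N-:2]c1ccccc1.C[C:6]#[C:3]CO>>C[c:8]1[n:4][n:2](-c2ccccc2)[c:6](C)[c:3]1CO`? On the first molecule a methyl group sits on C8 and a phenyl ring sits on N2. N4 stands between these two atoms and carries no group of its own. As drawn, N4 bears a formal positive charge and N2 a formal negative charge. On the second molecule a methyl group sits on C6 and a hydroxymethyl group sits on C3, with its hydroxyl oxygen one carbon away from C3.

What kind of step joins these two molecules? The step drawn here, read from left to right, is a 1,3-dipolar cycloaddition of a nitrile imine to an alkyne.

Which bonds change as drawn? Two bonds form: C8-C3 and N2-C6. No bond is drawn as breaking, and no atom leaves, so every atom of the two reactants is still present in the product. C8-N4 is drawn as a triple bond in the nitrile imine, and C3-C6 is drawn as a triple bond in the alkyne. On the right of the arrow both stand inside the new ring.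

Which end of the alkyne goes where? The two ends of `C[C:6]#[C:3]CO` carry different groups, and the drawn product settles the question. C3, with its hydroxymethyl group, joins C8, the carbon that carries the methyl group of the nitrile imine. C6, with its methyl group, joins N2, the nitrogen that carries the phenyl ring.

What does the product look like? The product `C[c:8]1[n:4][n:2](-c2ccccc2)[c:6](C)[c:3]1CO` is a pyrazole, a five-membered ring of three carbons and two adjacent nitrogens. Going round the ring, the atoms run C8, N4, N2, C6, C3 and back to C8. The formal charges of the nitrile imine are gone from the drawing.

Which ring positions carry a group? C8 carries a methyl group, C3 the hydroxymethyl group, C6 a methyl group and N2 the phenyl ring. N4 stays free of any group. The hydroxymethyl group thus stands between two methyl-bearing carbons, and the phenyl ring stands next to the methyl group on C6.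

How far a bond has come means the share that it has made of its change in Wiberg bond order between the path's two ends; energies are electronic, at B3LYP-D3(BJ)/def2-SVP, in the gas phase, counted from the complex of the two partners. The step has a barrier of 10.2 kcal/mol and a reaction energy of -98.9 kcal/mol. The saddle point has C8-C3 at 2.30 Å (bond order 0.22) and N2-C6 at 2.53 Å (bond order 0.15).

On the mean the two forming bonds have come 15% of their way at the saddle point; the 149 steps of its class computed alike show a median of 15%, eight of ten between 13% and 17%: this step lies inside that span. These steps split at their median reaction energy, -107.9 kcal/mol: the more downhill half has its saddle points at a median of 14%, the other half at 16%: 2 points apart, the more downhill half the less far along, but step by step the tie is weak (a correlation of +0.44 between reaction energy and progress; under +0.50): in this class the two halves do not part clearly; this step is of the less downhill half. Over 87 classes computed alike the classes' saddle points lie at a median of 27% in the most downhill third of the classes, by their median reaction energies (-107.9 kcal/mol to -31.5 kcal/mol), of 39% in the middle third and of 51% in the third at the uphill end (-9.5 kcal/mol to +39.7 kcal/mol); this step's class, at -107.9 kcal/mol, stands in the first third; for related steps textbooks know this direction, the more downhill the earlier the saddle point, as the Hammond postulate. Within 2 points of the median of this step's class: there lie eight of ten or more of its steps, and so much a next step of the class has to allow for.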